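`C/[N:7]=[N+:6](\C)[N-:3]c1cccc(F)c1.Cl[C:9]#[CH:8]`

What I look at in a drawing like this is what hangs on each atom that has to react. The three nitrogens form an open chain. N7 carries a methyl group and is joined by a double bond to N6. N6 carries a second methyl group and the formal positive charge. N3 carries the formal negative charge and a phenyl ring with fluorine meta to the nitrogen. The other molecule is chloroacetylene, with chlorine on C9, hydrogen on C8 and a triple bond between them.

The reaction as drawn is `C/[N:7]=[N+:6](\C)[N-:3]c1cccc(F)c1.Cl[C:9]#[CH:8]>>C[N:7]1[N:6](C)[N:3](c2cccc(F)c2)[C:9](Cl)=[CH:8]1`.

Count the ends. The nitrogen chain has two, N7 and N3, and the alkyne has two, C8 and C9. N6 stands in the middle of the chain and gets no new bond as drawn. Which carbon goes to which nitrogen? The hydrogen-bearing C8 bonds to N7, the end with the methyl group, and the chlorine-bearing C9 bonds to N3, the end with the aryl ring. N7-C8 forms and N3-C9 forms in the same step. N7-N6 drops to a single bond, and C8-C9 drops to a double bond.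

The product holds a ring of five atoms, running N7, N6, N3, C9, C8 and back to N7. Its formal charges are gone, and each nitrogen has one group outside the ring: methyl on N7, methyl on N6, aryl on N3. Chlorine stays on C9 and hydrogen stays on C8. The two methyl-bearing nitrogens stand side by side, and the aryl-bearing N3 stands next to the chlorine-bearing C9. At the transition state the reacting atoms form a ring of five atoms.

Each number in a solvent rests on single points at the gas-phase geometries, in electronic energy at B3LYP-D3(BJ)/def2-SVP, and is set against the gas phase; the barrier is counted from the complex of the two partners; up to 0.5 kcal/mol counts as about the same. For the closure of this ring the calculation gives a barrier of 17.7 kcal/mol in the gas phase. Acetonitrile raises the barrier by 1.0 kcal/mol in the conductor-like model and raises it by 0.5 kcal/mol in SMD: the second counts as about the same as in the gas phase. Toluene raises the barrier by 0.6 kcal/mol in the conductor-like model and leaves it unchanged to the tenth of a kcal/mol in SMD: the second counts as about the same as in the gas phase. Between the two solvents in the conductor-like model the barrier differs by 0.4 kcal/mol, which counts as about the same. By charge is meant the IAO charge. The labelled atoms are the three chain nitrogens N3, N6 and N7 and the two alkyne carbons C8 and C9: at them N7-C8 forms, N3-C9 forms, N7-N6 drops to a single bond and C8-C9 drops to a double bond. Signs aside, the labelled atoms bear 0.22 e less charge at the transition state than at the reactant end of the path. In every 100 steps computed alike whose labelled atoms bear over 0.10 e less charge, signs aside, at the transition state, acetonitrile in the conductor-like model lowers the barrier in 31, raises it in 34 and leaves it about the same in 35: this step belongs to the 34 with the higher barrier; in SMD acetonitrile leaves this step's barrier about the same.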